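Let us start with the groups around the reacting atoms, in the step as drawn: `C[S@:6]([CH2:1][C:5](c1cccnc1)=[CH2:3])=[O:7]>>C[S:6][O:7][CH2:3][C:5](c1cccnc1)=[CH2:1]`. The step drawn here, read from left to right, is a [2,3]-sigmatropic rearrangement of an allylic sulfoxide or selenoxide (the Mislow-Evans type).

What does the sulfur carry on the left-hand side? You can read it straight off: S6 bears a methyl group, the oxygen O7 by a double bond, and the methylene carbon C1, and the drawn reactant has a stereo mark at S6. And what lies beyond C1? C1 is joined to C5, and C5 bears a pyridine ring and, by a double bond, the methylene end C3. So C5 stands between two methylene carbons, C1 bound by a single bond and C3 by a double bond. The pyridine ring has six atoms, five carbons and one nitrogen, and it is attached through a ring carbon with one ring atom between it and the nitrogen. No formal charge is drawn on either side.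

Which bonds change? C3-O7 forms, and C1-S6 breaks. C5-C1 rises to a double bond, C3-C5 drops to a single bond, and S6-O7 drops to a single bond. The methyl group on S6 and the pyridine ring on C5 take part in none of these changes. What do the reacting atoms make at the saddle point? There S6, O7, C3, C5 and C1 form a ring of five atoms.

What is new in the product? O7 now links S6 to C3, S6 bears just the methyl group and O7 and has no stereo mark, and C1 is now the methylene end of the double bond.

Both barriers are electronic energies in the gas phase, counted from the reactant at its lowest located minimum, on geometries from B3LYP-D3(BJ)/def2-SVP. +6.2 kcal/mol: by so much this step's barrier moves from B3LYP-D3(BJ)/def2-SVP, 14.3 kcal/mol, to B3LYP-D3(BJ)/def2-TZVP, 20.5 kcal/mol. Among the 99 steps of its class computed alike the median move is +5.9 kcal/mol; between +2.4 kcal/mol and +7.2 kcal/mol lie eight of ten: this step lies inside that span. A next step of this class computed alike: its barrier at B3LYP-D3(BJ)/def2-SVP plus the class's median, give or take 3.5 kcal/mol, is what to expect at B3LYP-D3(BJ)/def2-TZVP: it held in eight of ten or more of these steps. On this step itself 14.3 kcal/mol with the median added gives 20.2 kcal/mol, 0.3 kcal/mol from the 20.5 kcal/mol at B3LYP-D3(BJ)/def2-TZVP: within that allowance; taken as it is, the barrier at B3LYP-D3(BJ)/def2-SVP misses that at B3LYP-D3(BJ)/def2-TZVP by 6.2 kcal/mol; this step is one of the 99 steps counted.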